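`CC[N:5]=[N+:4]=[N-:9].Fc1cc(F)cc([C:2]#[CH:7])c1`

Trust nothing yet, not even the drawing, until it has been read atom by atom. An ethyl group sits on N5, at one end of the azide chain N5, N4, N9. N4 stands in the middle and carries the formal positive charge. N9, at the other end, carries the formal negative charge and no substituent. In the alkyne, C2 bears a phenyl ring with two fluorine atoms, and C7 bears one hydrogen. C2 and C7 are joined by a triple bond. The step as drawn is `CC[N:5]=[N+:4]=[N-:9].Fc1cc(F)cc([C:2]#[CH:7])c1>>CC[n:5]1[n:4][n:9][cH:7][c:2]1-c1cc(F)cc(F)c1`. As drawn, from left to right, this step is a 1,3-dipolar cycloaddition of an azide to an alkyne.

Now read the product side with the same suspicion. N5 is joined to C2, and N9 is joined to C7. Two bonds form, N5-C2 and N9-C7. N4 takes part in neither of them, and it stays between N5 and N9. Count the atoms again: the azide brings three nitrogen atoms and the alkyne two carbon atoms, and the product carries a ring of five atoms. The ethyl group and the fluorinated phenyl ring stand on neighbouring ring atoms. Neither group gains or loses an atom between the two sides of the arrow, and the hydrogen on C7 is still there in the product.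

The drawing names the atoms that meet; energies and bond orders have to come from the calculation. From here on, energies are given in electronic energy at B3LYP-D3(BJ)/def2-SVP in the gas phase and a barrier is counted from the complex of the two partners, unless something else is named, and bond orders are Wiberg bond orders in the IAO basis.

Which distances separate N5 from C2 and N9 from C7 on the climb? 26% into the stretch of the path in which the bonds change, the electronic energy at B3LYP-D3(BJ)/def2-SVP in the gas phase stands at 18.8 kcal/mol above the complex of the two partners; N5-C2 is 2.26 Å long (bond order 0.22), N9-C7 is 2.18 Å long (0.28). Where, then, does the transition state lie? The transition state comes at 29% of the stretch of the path in which the bonds change. And how high does it stand? The calculation gives a barrier that comes to 19.0 kcal/mol above the complex of the two partners, in electronic energy at B3LYP-D3(BJ)/def2-SVP in the gas phase. Beside it stands a barrier that comes to 22.6 kcal/mol above the complex of the two partners, in electronic energy at ωB97M-V/def2-TZVP//B3LYP-D3(BJ)/def2-SVP in the gas phase. How far have N5-C2 and N9-C7 come in bond order at that saddle point? The two forming bonds have made 22% of their change in bond order at the transition state, on average: by that measure (under 40% early, over 60% late) it is early; where it lies on the way, in per cent of the stretch, is another measure. The path has a single stage.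

A sceptic keeps watching the same atoms, N5 and N9 on the azide side, C2 and C7 on the alkyne side. How long are N5-C2 and N9-C7 on the descent, and what bond orders do they carry there? 97% into the stretch of the path in which the bonds change, the electronic energy at B3LYP-D3(BJ)/def2-SVP in the gas phase stands at 54.0 kcal/mol below the complex of the two partners; N5-C2 is 1.47 Å long (bond order 1.14), N9-C7 is 1.39 Å long (1.29). From the point at 97% of that stretch the energy has 13.3 kcal/mol yet to fall to the minimum at the product end of the path. The step has a reaction energy that comes to -67.3 kcal/mol between the minima at the two ends of the path, in electronic energy at B3LYP-D3(BJ)/def2-SVP in the gas phase.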